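Look at the two molecules before anything else. The first, `C[C:4](C)=[N+:7]=[N-:9]`, has a carbon, C4, that bears two methyl groups and is joined to N7, which is joined in turn to the terminal N9. The second, `C[C:6]([N+](=O)[O-])=[CH2:5]`, has a double bond between C5 and C6. C5 is a plain methylene end, while C6 holds both a methyl group and the nitro group. Three atoms from one molecule and two from the other: the reacting atoms form a ring of five atoms at the transition state of each path.

Which ways can that ring close? There are two. In the path called substituted carbon at carbon, C4-C6 forms and N9-C5 forms, and the product is `C[C:4]1(C)[N:7]=[N:9][CH2:5][C@@:6]1(C)[N+](=O)[O-]`. In the path called substituted carbon at nitrogen, C4-C5 forms and N9-C6 forms, and the product is `CC1(C)C[C@](C)([N+](=O)[O-])N=N1`. The nitro-bearing carbon ends up next to the dimethyl carbon in one ring and next to nitrogen in the other.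

What would you guess from the drawings alone? A forecaster who saw only the structures reasoned that the two methyl groups should make C4 the nucleophilic end of its molecule. It reasoned that the nitro group would pull density out of the double bond and leave the methylene end C5 as the electrophilic atom. Joining C4 to C5 should then be the better electronic pairing, with N9 expected to close onto C6. The forecaster argued that the other pairing would force two carbons that both become quaternary to bond directly to each other. It thought that the nitrogen end would tolerate the substituted carbon better. The forecaster judged that both arguments pointed one way, and it expected that the substituted carbon at nitrogen path would have a clear advantage in barrier.

Now we need energies, and a convention for them: the level is ωB97M-V/def2-TZVP//B3LYP-D3(BJ)/def2-SVP in the gas phase and the energies are given in electronic energy, unless something else is named; a barrier is counted from the separated molecules. On the question of which barrier lies where, the blind forecast that the substituted carbon at nitrogen path would have the lower barrier holds: the barrier in electronic energy above the separated molecules at ωB97M-V/def2-TZVP//B3LYP-D3(BJ)/def2-SVP in the gas phase on the substituted carbon at nitrogen path, 3.6 kcal/mol, is lower than that on the substituted carbon at carbon path, 6.7 kcal/mol. As for the size of the separation, the blind forecast of 4.0 kcal/mol for the gap by which the substituted carbon at nitrogen path would lie below the other, both barriers taken in electronic energy above the separated molecules at ωB97M-V/def2-TZVP//B3LYP-D3(BJ)/def2-SVP in the gas phase, came out 0.9 kcal/mol too large, which counts as a hit.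

Set side by side from the common zero, the barrier in electronic energy above the separated molecules at ωB97M-V/def2-TZVP//B3LYP-D3(BJ)/def2-SVP in the gas phase of the substituted carbon at carbon path lies 3.1 kcal/mol above that of the substituted carbon at nitrogen path. The verdict of the calculation follows: the substituted carbon at nitrogen path is favoured over the substituted carbon at carbon path, of the paths computed.

What about the far side of each path? Here the reaction energy in electronic energy between the separate, relaxed molecules of the two sides at ωB97M-V/def2-TZVP//B3LYP-D3(BJ)/def2-SVP in the gas phase on the substituted carbon at carbon path, -41.4 kcal/mol, is higher than that on the substituted carbon at nitrogen path, -43.6 kcal/mol.

So what sets the two transition states apart? You need one more convention to speak of that: charges are IAO charges and bond orders are Wiberg bond orders in the IAO basis, at B3LYP-D3(BJ)/def2-SVP. Begin with where they sit along the way, and you find that the transition state is early in both paths. How far have the new bonds come? In the computed structures the mean share of their change in bond order that the two forming bonds have made at the transition state of the substituted carbon at nitrogen path, 28%, is smaller than that at the transition state of the substituted carbon at carbon path, 35%. Do the two new bonds of each ring keep pace with one another? On that measure the synchronicity at the transition state of the substituted carbon at nitrogen path, 0.68, is smaller than that at the transition state of the substituted carbon at carbon path, 0.82. Within the path that puts C6 on nitrogen you can say which bond it is: at the transition state of the substituted carbon at nitrogen path, N9-C6 is less advanced than C4-C5.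

And the charges? On the side of the first molecule, the two paths are about the same in the charge on C4 and the charge on N9, all at the transition state. On the alkene carbons, one transition state shows C5 with a charge of -0.28 e at the transition state of the substituted carbon at nitrogen path and C6 with a charge of 0.01 e. The other shows C5 with a charge of -0.27 e at the transition state of the substituted carbon at carbon path and C6 with a charge of 0.00 e.

One last question: what do the barriers look like at the level at which the geometries were found? There the barrier in electronic energy above the separated molecules at B3LYP-D3(BJ)/def2-SVP in the gas phase on the substituted carbon at carbon path, 2.5 kcal/mol, is higher than that on the substituted carbon at nitrogen path, 0.1 kcal/mol.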